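`CCOC(=O)[C:3]1([S@@:4](C)=[O:7])CC[CH2:8]1>>CCOC(=O)[C:3]1=[CH:8]CC1.C[S:4][OH:7]`

`C[S@@:4](=[O:7])[C:3]1(c2c(F)c(F)c(F)c(F)c2F)CC[CH2:8]1>>C[S:4][OH:7].Fc1c(F)c(F)c([C:3]2=[CH:8]CC2)c(F)c1F`

The two reactions drawn here belong to one class: read from left to right, each is a sulfoxide syn elimination.

The single change between the two structures is the group on C3: an ethoxycarbonyl group in the ethoxycarbonyl member, a pentafluorophenyl group in the pentafluorophenyl member. Each reactant is a cyclobutane, and one of its ring carbons bears two substituents. That carbon is C3. Besides the changed group it carries a sulfinyl group, whose sulfur S4 holds a methyl group and the oxygen O7. The ring neighbour C8 is a methylene carbon, and one of its two hydrogens is H8. In the ethoxycarbonyl member, the group is joined to C3 through its carbonyl carbon, which also bears a doubly bonded oxygen and an ethoxy oxygen. In the pentafluorophenyl member, the group is joined to C3 through one carbon of a benzene ring whose other five carbons each bear a fluorine.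

Both reactions change the same bonds: H8-O7 forms, H8-C8 breaks and C3-S4 breaks. H8 thus passes from C8 to O7, and sulfur leaves the ring. C8-C3 rises to a double bond, and S4-O7 drops to a single bond. The changed group stands directly on a reacting atom, C3, which loses its bond to S4. Each reaction gives two products. One is methanesulfenic acid, in which S4 carries the methyl group and O7, and O7 carries the former H8. The other is a cyclobutene with its double bond between C3 and C8 and the changed group still on C3.

Every barrier below is an electronic energy in the gas phase; which barrier is the lower is said only for gaps over 1.0 kcal/mol; the energies at both levels rest on the geometries optimised at B3LYP-D3(BJ)/def2-SVP; a barrier means, for both members, the height above the reactant at its lowest located minimum.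

At B3LYP-D3(BJ)/def2-SVP one finds a barrier of 25.0 kcal/mol for the ethoxycarbonyl member and of 23.5 kcal/mol for the pentafluorophenyl member: the pentafluorophenyl member has the lower barrier, by 1.5 kcal/mol.

For the ethoxycarbonyl member the barrier at B3LYP-D3(BJ)/def2-TZVP is 31.7 kcal/mol, for the pentafluorophenyl member it is 29.4 kcal/mol: the two lie 2.3 kcal/mol apart, and the pentafluorophenyl member has the lower barrier.

Going from B3LYP-D3(BJ)/def2-SVP to B3LYP-D3(BJ)/def2-TZVP, the barrier of the ethoxycarbonyl member moves by +6.7 kcal/mol, that of the pentafluorophenyl member by +5.9 kcal/mol; taken as the pentafluorophenyl member's barrier less the ethoxycarbonyl member's, the gap is -1.5 kcal/mol at B3LYP-D3(BJ)/def2-SVP and -2.3 kcal/mol at B3LYP-D3(BJ)/def2-TZVP, a move of 0.8 kcal/mol.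

Over 71 counted pairs, made of 85 reactions of this class, barriers move by 5.9 kcal/mol in the median, gaps by 0.7 kcal/mol, each taken without its sign; in eight of ten pairs the gap moves by 1.3 kcal/mol at most; of the 41 pairs whose gap is called at B3LYP-D3(BJ)/def2-SVP, the order at B3LYP-D3(BJ)/def2-TZVP is the same in 36, the reverse in none and too close to call in 5; this pair is among those counted.

Where a further pair of the class comes in, the gap at B3LYP-D3(BJ)/def2-TZVP is usually found within 1.3 kcal/mol of the gap at B3LYP-D3(BJ)/def2-SVP; the barriers themselves move at least twice as far: 5.9 kcal/mol in the median against 0.7 kcal/mol; what is counted is what the change of level does to a pair's gap, not the error of either level.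

For this pair the gap's move is 0.8 kcal/mol: within the 1.3 kcal/mol that covers eight cases of ten; the pair's order holds: the pentafluorophenyl member has the lower barrier at B3LYP-D3(BJ)/def2-SVP and at B3LYP-D3(BJ)/def2-TZVP.

How often such an estimate holds was counted on some computed cases of the class; for further cases it may hold less often.

Outside that comparison, on the same geometries, the more reliable ωB97M-V/def2-TZVP gives barriers of 39.0 kcal/mol for the ethoxycarbonyl member and 38.0 kcal/mol for the pentafluorophenyl member. By those values the two barriers are too close to rank.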